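`[RhH:3]<-1(<-[P](C)(C)C)(<-[C-:1]#[O+])(<-[CH:2](=[CH2:5]1)CC1C([C@@H]2C(=O)[C@](O)(C=1)C[C@H](C2(C)C)O)=O)<-[C-]#[O+]`

Start with what stays the same on both sides of the step: the bridged ring system, with its ketones, its hydroxyl groups and its ring alkene, hanging from C2 by a methylene. Your question was where H3 goes, and the step itself holds the answer.

`[RhH:3]<-1(<-[P](C)(C)C)(<-[C-:1]#[O+])(<-[CH:2](=[CH2:5]1)CC1C([C@@H]2C(=O)[C@](O)(C=1)C[C@H](C2(C)C)O)=O)<-[C-]#[O+]>>[Rh:3](<-[C-]#[O+])(<-[C-:1]#[O+])(<-[P](C)(C)C)[C@H:2](CC1=C[C@]2(C(=O)[C@H](C(C)([C@H](O)C2)C)C1=O)O)[CH3:5]`

The ligands of Rh3 at the start include trimethylphosphine and two carbon monoxide ligands. Rh3 also holds H3 and the side-on alkene C2-C5. What happens here is an insertion of an alkene into a rhodium-hydrogen bond that gives the branched alkyl. By the drawing, C5-H3 forms, and Rh3-H3 and Rh3-C5 break. The origin of both geometries and energies is OrbMol v2, a neural network potential.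

A forecaster reasoned from the drawing, the kind of step and a note on the starting form, with no number in hand. It saw the saturated metal losing one metal-ligand bond overall, and it judged that the new metal-carbon bond only partly repaid the lost hold on the alkene and the metal-hydrogen bond, while the new carbon-hydrogen bond drove the step. A weak contact from the new methyl group and lower crowding offered some relief, and it settled on a roughly even step, tipped slightly uphill. It split the climb in two: the alkene first had to turn out of its preferred in-plane position, which was costly with the carbonyls already competing for the metal's electrons, and the hydride then migrated, helped by the electron-rich phosphine. Putting the metal on substituted C2 added some cost, it thought, though the methylene held the ring system away, and it committed to a moderate barrier. At the saddle point it pictured a tight arrangement, with H3 still firmly held by the metal and the forming bond to C5 still long.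

Now the calculation, with H3 first. At the start the alkene lies across the line from Rh3 to H3, so its turn is part of the climb. In the reactant form Rh3-H3 is 1.57 Å, at the saddle point 1.63 Å, and C5-H3 is 1.60 Å at the saddle and 1.09 Å in the product form. On Rh3-H3 at the saddle the forecaster gave 1.65 Å, which is 0.02 Å too long, and on C5-H3 at the saddle the forecaster named 1.65 Å, which is 0.05 Å too long. Then come the atoms around it. At the saddle point Rh3-C5 is 2.26 Å, and at the transition state Rh3-C2 measures 2.14 Å. C2-C5 is 1.39 Å in the reactant form, 1.42 Å at the saddle point and 1.53 Å in the product form. At the transition state the angle C2-Rh3-H3 comes to 78°, and the angle Rh3-H3-C5 is 89° in the transition structure. In the reactant form Rh3-C1 is 1.93 Å, at the transition state 1.90 Å.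

The energies come next. OrbMol v2 was fitted to ωB97M-V/def2-TZVPD; a small network trained at this level on like steps corrected the electronic energies. Zero-point energy is missing from the electronic energies, while a hydrogen moves in this step. The measure is gas-phase electronic energy, from the starting minimum. The path passes through a saddle point 14.8 kcal/mol above the start. The path began from a single initial conformer. The step ends 6.7 kcal/mol below its start. For the barrier the forecast was 13.0 kcal/mol, 1.8 kcal/mol too low, and for end minus start the forecast came to 3.0 kcal/mol, 9.7 kcal/mol too high. Forms with the ligands rearranged were not computed. Just this one step of the cycle was calculated.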